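Here is the step on the board, class: `C[SiH:2](C)[O:6]/[CH:5]=[CH:8]\[C:4](c1ncco1)=[O:9]>>C[SiH:2](C)[O:9]/[C:4](c1ncco1)=[CH:8]\[CH:5]=[O:6]`.

Which bonds have to be made and broken? O9-Si2 forms and O6-Si2 breaks, so Si2 passes from one oxygen to the other. What else has to change? C5-O6 rises to a double bond and C4-C8 rises to a double bond, while O9-C4 drops to a single bond and C8-C5 drops to a single bond. The step drawn here, read from left to right, is a 1,5-shift of a silyl group between the two oxygens of a silyl enol ether of a 1,3-dicarbonyl compound.

Now read the drawing once more. Si2 carries two methyl groups and a hydrogen on both sides of the arrow. The chain O6, C5, C8, C4, O9 links the two oxygens, and C4 also carries a ring. That ring has five atoms, with one nitrogen and one oxygen among them.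

The saddle point and the minima on both sides were optimised at B3LYP-D3(BJ)/def2-SVP, and every other level here is a single point on those geometries. So you have some open questions. How high is the barrier of this step? By how much does that number differ from level to level? And what does the reaction energy come to at each level?

One convention for all that comes: energies are given in electronic energy at B3LYP-D3(BJ)/def2-SVP in the gas phase, unless something else is named, and a barrier is counted from the reactant at its lowest located minimum.

Shifts come ahead of the barriers themselves, and there are three of them. Start with the first: in electronic energy in the gas phase, the change from B3LYP-D3(BJ)/def2-SVP to B3LYP-D3(BJ)/6-31G(d)//B3LYP-D3(BJ)/def2-SVP moves the barrier, counted from the reactant at its lowest located minimum, by 0.8 kcal/mol, which counts as about the same. And the next? In electronic energy in the gas phase, the change from B3LYP-D3(BJ)/def2-SVP to ωB97X-D/def2-SVP//B3LYP-D3(BJ)/def2-SVP moves the barrier, counted from the reactant at its lowest located minimum, by 0.9 kcal/mol, which counts as about the same. And the last one? In electronic energy in the gas phase, the change from B3LYP-D3(BJ)/def2-SVP to ωB97X-D/def2-TZVP//B3LYP-D3(BJ)/def2-SVP raises the barrier, counted from the reactant at its lowest located minimum, by 1.8 kcal/mol.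

Now for the barriers, in the same order. Your reference is a barrier in electronic energy above the reactant at its lowest located minimum at B3LYP-D3(BJ)/def2-SVP in the gas phase that comes to 8.9 kcal/mol. The first of the three has a barrier in electronic energy above the reactant at its lowest located minimum at B3LYP-D3(BJ)/6-31G(d)//B3LYP-D3(BJ)/def2-SVP in the gas phase that comes to 8.1 kcal/mol. Next comes a barrier in electronic energy above the reactant at its lowest located minimum at ωB97X-D/def2-SVP//B3LYP-D3(BJ)/def2-SVP in the gas phase that comes to 9.7 kcal/mol. The three close with a barrier in electronic energy above the reactant at its lowest located minimum at ωB97X-D/def2-TZVP//B3LYP-D3(BJ)/def2-SVP in the gas phase that comes to 10.7 kcal/mol.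

What about the two ends of the step? On the left Si2 sits on O6, on the right it sits on O9, and the question is what that exchange comes to in energy. Again you start from the reference, where the step has a reaction energy in electronic energy between the separate, relaxed molecules of the two sides at B3LYP-D3(BJ)/def2-SVP in the gas phase that comes to 0.0 kcal/mol. The first of the three carries a reaction energy in electronic energy between the separate, relaxed molecules of the two sides at B3LYP-D3(BJ)/6-31G(d)//B3LYP-D3(BJ)/def2-SVP in the gas phase that comes to -0.3 kcal/mol. The second carries a reaction energy in electronic energy between the separate, relaxed molecules of the two sides at ωB97X-D/def2-SVP//B3LYP-D3(BJ)/def2-SVP in the gas phase that comes to 0.2 kcal/mol. The third carries a reaction energy in electronic energy between the separate, relaxed molecules of the two sides at ωB97X-D/def2-TZVP//B3LYP-D3(BJ)/def2-SVP in the gas phase that comes to -0.6 kcal/mol.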